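`[N-:2]=[N+:1]=[CH2:9].[CH4:8]`

Five atoms make up the ring in which the bonds change: C9, N1, N2, H8 and C8. As a synthetic chemist I read any scheme the same way, atoms ahead of numbers, and the reaction as drawn is `[N-:2]=[N+:1]=[CH2:9].[CH4:8]>>[H]/[N:2]=[N:1]\[CH2:9][CH3:8]`.

On the left stands a three-atom chain, `[N-:2]=[N+:1]=[CH2:9]`, with a methylene end at C9, a positive charge on N1 and a negative charge on N2. Beside it stands methane, `[CH4:8]`, with H8 as the one hydrogen that takes part. On the right, in `[H]/[N:2]=[N:1]\[CH2:9][CH3:8]`, N2 carries the former H8 and C9 carries C8, the carbon of the former methane. The other three hydrogens stay on C8, and the two on C9 stay where they are.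

Reading the two sides against each other gives the list of changes. The N2-H8 bond forms. The C9-C8 bond forms. The C8-H8 bond breaks. C9-N1 drops to a single bond. Methane is split across the two ends of the chain: its hydrogen goes to N2, its carbon to C9.

That leaves three things open. Where on the path does the transition state lie? How high is it? Do the bonds change together or one after the other?

The ground rules come next. The level is B3LYP-D3(BJ)/def2-SVP in the gas phase and the energies are given in electronic energy, unless something else is named; a barrier is counted from the complex of the two partners. Also, by bond order is meant the Wiberg bond order in the IAO basis, by charge the IAO charge.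

Now follow the ring along the path. The things to watch are the gap N2-H8, the gap C9-C8 and the bond C8-H8. At 1% of the stretch of the path in which the bonds change the electronic energy at B3LYP-D3(BJ)/def2-SVP in the gas phase is 28.9 kcal/mol above the complex of the two partners, with N2-H8 at 1.84 Å (bond order 0.06), C9-C8 at 2.51 Å (0.04), C8-H8 at 1.08 Å (0.92).

From here the eye goes to the top of the climb. The transition state comes at 48% of the stretch of the path in which the bonds change, and judged by how far the bond changes have come, the transition state is central. That saddle point carries a barrier in electronic energy above the complex of the two partners at B3LYP-D3(BJ)/def2-SVP in the gas phase that comes to 59.3 kcal/mol. Beside it stands a barrier in electronic energy above the complex of the two partners at ωB97M-V/def2-TZVP//B3LYP-D3(BJ)/def2-SVP in the gas phase that comes to 61.0 kcal/mol.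

For the timing, each of the three bonds gets its own mark on the stretch. N2-H8 is half changed at 47% of the stretch of the path in which the bonds change, C9-C8 is half changed at 51% of that stretch, and C8-H8 is half changed at 47% of that stretch. In the calculation, the path runs in one stage.

Past the top, the same three distances are what to read. The hydrogen H8 and the carbon C8 are the atoms to keep an eye on here. At 76% of the stretch of the path in which the bonds change the electronic energy at B3LYP-D3(BJ)/def2-SVP in the gas phase is 40.2 kcal/mol above the complex of the two partners, with N2-H8 at 1.06 Å (bond order 0.82), C9-C8 at 2.06 Å (0.83), C8-H8 at 1.79 Å (0.10). The point at 76% of that stretch is not the path's end: its energy stands 44.6 kcal/mol above the minimum at the product end of the path. The reaction has a reaction energy in electronic energy between the minima at the two ends of the path at B3LYP-D3(BJ)/def2-SVP in the gas phase that comes to -4.4 kcal/mol.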